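`C[Se@:9](=[O:3])[C@:5](C)(c1ccc([N+](=O)[O-])cc1)[CH3:1]`

Question: which bonds are made and lost when the selenium compound drawn here comes apart into two molecules, and what are those two molecules?

Se9 bears a methyl group and the doubly bonded oxygen O3. Its neighbour C5 bears no hydrogen of its own and carries a para-nitrophenyl ring and two methyl groups, one of which is C1 with its hydrogen H1. The reaction as drawn is `C[Se@:9](=[O:3])[C@:5](C)(c1ccc([N+](=O)[O-])cc1)[CH3:1]>>C[Se:9][OH:3].C[C:5](c1ccc([N+](=O)[O-])cc1)=[CH2:1]`. The step drawn here, read from left to right, is a selenoxide syn elimination.

The left side holds one molecule, a selenoxide, with Se9 drawn as a stereocentre. The right side holds two molecules. One is a small selenium compound in which Se9 is bonded to a hydroxyl group made up of O3 and the former H1. The other is an alkene whose double bond joins the methylene end C1 to C5, the carbon that bears the aromatic ring.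

One bond is new on the product side: H1-O3 forms. Two bonds are gone: H1-C1 breaks, and C1 carries two hydrogens on the right where it carried three on the left; C5-Se9 breaks, and the selenium part is parted from the carbon skeleton. C1-C5 rises to a double bond. Se9-O3 drops to a single bond. The five atoms H1, O3, Se9, C5 and C1 form a ring at the transition state. The product side draws no stereocentre at Se9.

In this class one molecule becomes two; for both reaction energies the reactant side's energy is taken off the product side's: a difference between the separate, relaxed molecules of the two sides; everything here is at B3LYP-D3(BJ)/def2-SVP in the gas phase, the geometries and harmonic frequencies too; 298.15 K, every species an ideal gas at 1 atm. The correction of this step is -14.8 kcal/mol: its reaction energy is 2.4 kcal/mol in electronic energy and -12.4 kcal/mol in free energy. By itself the entropy term is -13.4 kcal/mol: each of the two products has translation and rotation of its own, where the one reactant had a single share; zero-point energy and thermal enthalpy make up the other -1.4 kcal/mol of the correction. Across all classes, over 8,144 computed steps in which one molecule becomes two (none larger than 24 non-hydrogen atoms), -15.1 kcal/mol is the median correction, and from -17.1 kcal/mol to -13.3 kcal/mol lie four in five; without a class to go by, the estimate is the electronic reaction energy less 15.1 kcal/mol, give or take 2.0 kcal/mol. That margin comes from the steps counted, most of which lose a small molecule, and does not hold for every class: many steps that split a molecule take off about 18 kcal/mol. Set apart as this class, 106 counted steps show a median correction of -15.1 kcal/mol, with -16.4 kcal/mol to -14.1 kcal/mol for four in five; the step told here stands inside that range. To estimate the reaction energy in free energy of a further step of this class, take 15.1 kcal/mol off its electronic reaction energy and allow 1.3 kcal/mol (how far that range reaches from its median); both margins are on the correction between the two kinds of energy, neither on the level's own error. For this step the coarser estimate is -12.7 kcal/mol, the computed value -12.4 kcal/mol: 0.3 kcal/mol away, inside the coarser rule's margin of 2.0 kcal/mol. By the class's median, 2.4 kcal/mol less 15.1 kcal/mol, the estimate for this step is -12.7 kcal/mol: a gap of 0.3 kcal/mol to the computed -12.4 kcal/mol, inside the class's margin of 1.3 kcal/mol; here the two rules come equally near.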